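Picture what the forecaster had in hand: two drawn molecules, a product, the list of bonds that change, and the method to be used. What it lacked was every computed length, energy and bond order. You are in the same position for the next few minutes, so look at the drawings with me.

The reaction is `C[CH:4]=[CH2:2].C=[C:1]=[N:3][CH2:6]O>>C=[C:1](/[N:3]=[CH:6]\O)[CH:4](C)[CH3:2]`. To fix the names, partner A is `C=[C:1]=[N:3][CH2:6]O`, which bears C1, N3, C6 and H6, and partner B is `[CH2:2]=[CH:4]C`, which bears C2 and C4. Which bonds must change? C2-H6 forms and C4-C1 forms, while C6-H6 breaks. Follow the labels round: C4, C1, N3, C6, H6, C2. The reacting atoms form a ring of six atoms at the transition state, and the hydrogen is handed across it from one carbon to another.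

How did the forecaster get from there to a barrier? The forecaster reasoned that C1 is electrophilic and eager to rehybridize, so that the new carbon-carbon bond should come easily. It reasoned that the hydroxyl group on C6 weakens C6-H6, and that the imine produced would be a strong, conjugated unit. Against this, the forecaster thought that a plain alkene is an unactivated partner and that a hydrogen shift of this kind would carry a cost of its own. On balance it expected a barrier below that of a simple thermal reaction of this type, yet not a low one.

And the geometry? The forecaster pictured the hydrogen roughly midway between its two carbons, and it expected a slight advance toward C2. Overall, the forecaster judged that the transition state would be central.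

Now to the optimised saddle point, starting with the hydrogen. On the side it is leaving, you find a C6-H6 distance of 1.27 Å at the transition state, against a C6-H6 distance of 1.11 Å at the reactant end of the path. The blind forecast of 1.30 Å for C6-H6 at the transition state was 0.03 Å too long, which counts as a hit. On the receiving side the structure shows a C2-H6 distance of 1.48 Å. For that contact, the forecast of 1.45 Å for C2-H6 was 0.03 Å too short, which counts as a hit. The guess of a slight advance from midway toward C2 does not hold, though: the hydrogen is still nearer C6. The carbon-carbon contact completes the ring with a C4-C1 distance of 2.20 Å.

How far have the bonds come? One convention before we answer: by bond order is meant the Wiberg bond order in the IAO basis, by charge the IAO charge, at B3LYP-D3(BJ)/def2-SVP. For the hydrogen's old bond, C6-H6 has covered 39% of the way to its product bond order at the transition state, and for its new one, C2-H6 has covered 36% of the way to its product bond order. As for the carbon-carbon bond, C4-C1 has covered 37% of the way to its product bond order. Where does that place the saddle point along the path? The blind forecast that the transition state would be central does not hold: this is an early transition state.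

Only the height remains. Another convention is needed here: unless something else is named, an energy here is an electronic energy at M06-2X/def2-TZVP on geometries from B3LYP-D3(BJ)/def2-SVP in the gas phase, and a barrier is counted from the complex of the two partners. What does the climb from the complex come to? The calculation finds a barrier in electronic energy above the complex of the two partners at M06-2X/def2-TZVP//B3LYP-D3(BJ)/def2-SVP in the gas phase that comes to 36.0 kcal/mol. On the height, the blind forecast of 27.0 kcal/mol for the barrier in electronic energy above the complex of the two partners at M06-2X/def2-TZVP//B3LYP-D3(BJ)/def2-SVP in the gas phase was 9.0 kcal/mol too low.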